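Which of the two ways of adding `COC(=O)N=[N+]=[N-]` to `C#CCC(F)F` has the lower barrier, and in what do the two transition states differ?

In the azide `COC(=O)[N:1]=[N+:8]=[N-:4]` the ester group sits on N1, and N4 is the terminal nitrogen, joined to the central N8. In the alkyne `FC(F)C[C:9]#[CH:2]` the difluoroethyl group sits on C9, and C2 carries a hydrogen. Each end of the azide can therefore meet either end of the alkyne.

Two bonds form on each path, and each product is a five-membered ring. On the path named substituted carbon at terminal nitrogen, N1-C2 forms and N4-C9 forms, giving `COC(=O)[n:1]1[cH:2][c:9](CC(F)F)[n:4][n:8]1`. Here the ester group and the difluoroethyl group stand on ring atoms that are apart. On the path named substituted carbon at substituted nitrogen, N1-C9 forms and N4-C2 forms, giving `COC(=O)n1nncc1CC(F)F`. Here the two groups stand on neighbouring ring atoms.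

The forecaster reasoned that the ester group would make the azide electron-poor. It thought that the filled orbital of the alkyne would meet the empty orbital of the azide. It reasoned that this empty orbital would concentrate on N4. The forecaster argued that the alkyl chain would push density toward C2, and that the fluorines would weaken this push a little. The forecaster expected that matching the large coefficients would pair N4 with C2 and N1 with C9. It judged that the ester group next to the difluoroethyl group would cost something, and that this cost should leave the electronic matching standing. The forecaster expected that the path forming N1-C9 and N4-C2 would have the lower barrier. It guessed a figure for the gap as well.

The setting, unless another is named: electronic energy, ωB97M-V/def2-TZVP//B3LYP-D3(BJ)/def2-SVP, the gas phase, with a barrier measured from the separated molecules. The blind forecast that the substituted carbon at substituted nitrogen path would have the lower barrier holds: the barrier in electronic energy above the separated molecules at ωB97M-V/def2-TZVP//B3LYP-D3(BJ)/def2-SVP in the gas phase on the substituted carbon at substituted nitrogen path, 18.9 kcal/mol, is lower than that on the substituted carbon at terminal nitrogen path, 20.8 kcal/mol. As to the size of the gap, the blind forecast of 1.5 kcal/mol for the gap by which the substituted carbon at substituted nitrogen path would lie below the other, both barriers taken in electronic energy above the separated molecules at ωB97M-V/def2-TZVP//B3LYP-D3(BJ)/def2-SVP in the gas phase, came out 0.4 kcal/mol too small, which counts as a hit.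

Now the two saddle points. By bond order is meant the Wiberg bond order in the IAO basis, by charge the IAO charge, at B3LYP-D3(BJ)/def2-SVP. The transition state is early in both paths. In the geometries, N1-C2 at the transition state of the substituted carbon at terminal nitrogen path, 2.18 Å, and N4-C9, 2.19 Å, are about the same, and at the transition state of the substituted carbon at terminal nitrogen path, N4-C9 and N1-C2 are about equally far along. Turning to the other member of the pair, N1-C9 at the transition state of the substituted carbon at substituted nitrogen path, 2.28 Å, is longer than N4-C2, 2.10 Å.

Next comes the comparison of the two routes. The substituted carbon at substituted nitrogen path is favoured over the substituted carbon at terminal nitrogen path, of the paths computed. In figures, the barrier in electronic energy above the separated molecules at ωB97M-V/def2-TZVP//B3LYP-D3(BJ)/def2-SVP in the gas phase of the substituted carbon at substituted nitrogen path lies 1.9 kcal/mol below that of the substituted carbon at terminal nitrogen path. The geometries have their own pair of energies to set beside this: the barrier in electronic energy above the separated molecules at B3LYP-D3(BJ)/def2-SVP in the gas phase on the substituted carbon at terminal nitrogen path, 13.6 kcal/mol, is higher than that on the substituted carbon at substituted nitrogen path, 11.5 kcal/mol. For the two products, the reaction energy in electronic energy between the separate, relaxed molecules of the two sides at ωB97M-V/def2-TZVP//B3LYP-D3(BJ)/def2-SVP in the gas phase on the substituted carbon at substituted nitrogen path, -67.2 kcal/mol, is higher than that on the substituted carbon at terminal nitrogen path, -68.3 kcal/mol.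

The charges on the reacting atoms remain. The charge on N1 at the transition state of the substituted carbon at substituted nitrogen path, -0.24 e, is more negative than that at the transition state of the substituted carbon at terminal nitrogen path, -0.21 e. The two alkyne carbons carry a charge of -0.16 e on C2 at the transition state of the substituted carbon at terminal nitrogen path and a charge of -0.04 e on C9. Their counterparts on the other path carry a charge of -0.21 e on C2 at the transition state of the substituted carbon at substituted nitrogen path and a charge of 0.04 e on C9. At the terminal nitrogen, the charge on N4 at the transition state of the substituted carbon at terminal nitrogen path, -0.13 e, is more negative than that at the transition state of the substituted carbon at substituted nitrogen path, -0.09 e.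

Does the charge on N4 at the transition state go along with the barrier here?

In this pair the lower barrier in electronic energy above the separated molecules at ωB97M-V/def2-TZVP//B3LYP-D3(BJ)/def2-SVP in the gas phase goes with the less negative charge on N4 at the transition state.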